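How do these two molecules join up, and how high is the barrier on the way?

Good question. Let us begin with what sits on the reacting atoms in `C[C:2](=[O:5])/[CH:8]=[CH:7]/C(F)(F)F.C1C[CH:1]=[CH:3]O1>>C[C:2]1=[CH:8][C@H:7](C(F)(F)F)[C@H:1]2CCO[C@H:3]2[O:5]1`. C7 carries the trifluoromethyl group and is double-bonded to C8. C2 carries a methyl group and the carbonyl oxygen O5. In the five-membered ring of the other partner, C3 is bonded to the ring oxygen, and C1, across the double bond from C3, is bonded to a methylene group. Two bonds form, C7-C1 and O5-C3. C8-C2 rises to a double bond. C7-C8 drops to a single bond, C2-O5 drops to a single bond, and C1-C3 drops to a single bond. The step drawn here, read from left to right, is a hetero-Diels-Alder reaction of a heterodiene with an alkene.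

What might one foresee from the drawing alone? The forecaster reasoned that the trifluoromethyl group and the carbonyl group would make C7 the electrophilic end of the heterodiene. It reasoned that the ring oxygen on C3 would push electron density onto C1. It argued that the main interaction should lie at C7-C1 and that O5-C3 should lag behind. The forecaster reasoned that a zwitterion would not be stable enough to form a minimum of its own, so it expected a path in one stage. It expected the trifluoromethyl group to lower the barrier and the loss of conjugation to raise it. The forecaster concluded that the progress of C7-C1 would put the transition state in a central position.

Now let us walk along the path with the calculation. Unless the sentence names something else, read every energy as electronic energy at B3LYP-D3(BJ)/def2-SVP in the gas phase and every barrier as measured from the complex of the two partners. This step's numbers are for its exo transition state. The bond orders are of Wiberg's kind, in the IAO basis.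

Keep your eye on C7-C1 and O5-C3 from here on. 1% into the stretch of the path in which the bonds change, the electronic energy at B3LYP-D3(BJ)/def2-SVP in the gas phase stands at 12.2 kcal/mol above the complex of the two partners; C7-C1 is 2.67 Å long (bond order 0.07), O5-C3 is 2.67 Å long (0.03).

Where does the transition state lie? The transition state lies at 42% of the stretch of the path in which the bonds change. The blind forecast that the transition state would be central does not hold: the two forming bonds have made 33% of their change in bond order at the transition state, on average: by that measure (under 40% early, over 60% late) it is early; where it lies on the way, in per cent of the stretch, is another measure.

How high is the climb to that point? On the same geometry, the calculation gives a 26.5 kcal/mol barrier at ωB97M-V/def2-TZVP//B3LYP-D3(BJ)/def2-SVP in the gas phase, in electronic energy, above the complex of the two partners. The path's own figure is a 20.9 kcal/mol barrier at B3LYP-D3(BJ)/def2-SVP in the gas phase, in electronic energy, above the complex of the two partners. The blind forecast of 14.0 kcal/mol for the barrier in electronic energy above the complex of the two partners at B3LYP-D3(BJ)/def2-SVP in the gas phase was 6.9 kcal/mol too low.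

Do the two bonds change together or one after the other? The blind forecast that C7-C1 would change before O5-C3 along the path holds: along the path O5-C3 lags behind C7-C1. Taking each bond on its own, C7-C1 has made half of its change by 45% of the stretch of the path in which the bonds change, and O5-C3 has made half of its change by 65% of that stretch.

How many stages does the path run in? The blind forecast that the path would run in one stage holds: along the path the bonds change in one stage.

Now look again at C7-C1 and O5-C3, near the close of the stretch. 98% into the stretch of the path in which the bonds change, the electronic energy at B3LYP-D3(BJ)/def2-SVP in the gas phase stands at 16.6 kcal/mol below the complex of the two partners; C7-C1 is 1.56 Å long (bond order 0.96), O5-C3 is 1.59 Å long (0.80).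

The point at 98% of that stretch is not the path's end: its energy stands 8.1 kcal/mol above the minimum at the product end of the path. The step has a -24.7 kcal/mol reaction energy at B3LYP-D3(BJ)/def2-SVP in the gas phase, in electronic energy, between the minima at the two ends of the path.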